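`CO[C@:3]1(C)[CH2:6][CH:8]=[N:5]1>>CO/[C:3](C)=[N:5]/[CH:8]=[CH2:6]`

`CC(=O)O[C@:3]1(C)[CH2:6][CH:8]=[N:5]1>>CC(=O)O/[C:3](C)=[N:5]/[CH:8]=[CH2:6]`

The two reactions shown share their class: either one, taken from left to right as drawn, is a four-electron ring opening of a 1-azetine.

In both reactions the left-hand side is a four-membered ring of C3, C6, C8 and N5, holding a double bond between C8 and N5. The right-hand side of both is an open chain with these atoms in the order C6, C8, N5, C3. C6-C3 breaks, and the ring is gone. C6-C8 rises to a double bond. N5-C3 rises to a double bond. C8-N5 drops to a single bond. The one group that is changed stands on C3: a methoxy group in the methoxy member, an acetoxy group in the acetoxy member. On each side of both reactions the oxygen of this group is bonded directly to C3, an atom whose bonds change. On the left-hand side that atom is a ring carbon; on the right-hand side it is the carbon of the N5-C3 double bond. The carbonyl unit of the acetoxy group lies one atom beyond that oxygen, away from the atoms whose bonds change.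

For both members the reaction energy is taken between the reactant and the product, each at its lowest located minimum, right-hand side less left-hand side; the reaction energies compared are electronic ones, from the single level B3LYP-D3(BJ)/def2-SVP; a difference of 1.0 kcal/mol or less is too close to call; above that, the lower reaction energy is the more negative or less positive one; reactants and products keep their gas-phase structures, and the solvent model is applied to these in a single-point calculation. For the reaction energy in the gas phase the calculation returns -21.2 kcal/mol for the methoxy member and -10.4 kcal/mol for the acetoxy member; the difference comes to 10.8 kcal/mol, and the lower value belongs to the methoxy member. The reaction energies in a conductor-like polarizable continuum model of acetonitrile are -20.6 kcal/mol (the methoxy member) and -10.0 kcal/mol (the acetoxy member); the two differ by 10.6 kcal/mol, with the methoxy member the lower. The acetoxy member's reaction energy less the methoxy member's equals the energy of an exchange on paper, in which the acetoxy member's reaction runs forwards and the methoxy member's backwards. As the medium changes, the methoxy member's reaction energy shifts by +0.6 kcal/mol, the acetoxy member's by +0.4 kcal/mol; the difference reads +10.8 kcal/mol in the gas phase and +10.6 kcal/mol in the conductor-like model of acetonitrile and so changes by 0.2 kcal/mol. Within the class (313 counted pairs from 264 reactions), a pair's difference changes by a median of 0.4 kcal/mol, against 0.9 kcal/mol for a reaction energy alone, both as sizes; in eight pairs out of ten the change is 0.8 kcal/mol or less; 232 pairs can be ranked in the gas phase, and in the conductor-like model of acetonitrile the ranking is unchanged in 218, reversed in none and lost, as too close, in 14; this pair is one of the pairs counted for the class. If a further pair from the class is to be judged, carry the difference in the gas phase over unchanged; eight times out of ten the difference in the conductor-like model of acetonitrile lies within 0.8 kcal/mol of that; the lower member stays the lower in 218 of 232 pairs that can be ranked; single reaction energies are shifted at least twice as much, 0.9 kcal/mol against 0.4 kcal/mol in the median; whether the continuum model is right in itself, these counts do not say. The rule, applied to this pair, misses by 0.2 kcal/mol, within the 0.8 kcal/mol allowed; the ranking is the same both times: the methoxy member lies lower in the gas phase and in the conductor-like model of acetonitrile.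

How often such an estimate holds was counted on some computed cases of the class; for further cases it may hold less often.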